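The bonds to make and break in `COCCC[S@@H+:4][SiH2-:8]>>COCCC[S:4][SiH3:8]`: Si8-H4 forms and S4-H4 breaks. As drawn, from left to right, this step is a shift of a hydrogen from sulfur to silicon in the Lewis adduct of a silylene with a single thiol molecule, the second half of the insertion into the S-H bond, computed in the gas phase. In the reactant, S4 carries three substituents: H4, Si8 and a chain of three methylene groups capped by a methoxy group. S4 bears the formal positive charge and is drawn as a stereocentre with a defined configuration. Si8 bears the formal negative charge and, besides S4, two hydrogens of its own. H4 is the one hydrogen on sulfur. Worth noting for later: the methoxy oxygen sits three carbons away from S4, at the end of the chain. In the product, the new Si8-H4 bond leaves three hydrogens on Si8, S4 is a neutral sulfur bearing the chain and Si8, and both formal charges and the stereocentre are gone. Electronic energies in the gas phase, barriers from the reactant at its lowest located minimum; both levels on geometries from B3LYP-D3(BJ)/def2-SVP. 21.0 kcal/mol at M06-2X/def2-TZVP, 21.9 kcal/mol at ωB97M-V/def2-TZVP: this step's barrier moves by +0.9 kcal/mol between the two. The moves of 141 steps computed alike in its class have the median +1.0 kcal/mol; between +0.7 kcal/mol and +1.3 kcal/mol fall eight of ten moves: this step lies inside that span. On a next step computed alike the M06-2X/def2-TZVP barrier and the class's median together estimate the barrier that ωB97M-V/def2-TZVP would give, allowance 0.3 kcal/mol: eight of ten or more of the counted steps lay inside. With no median added, this step's two barriers, 21.0 kcal/mol and 21.9 kcal/mol, are 0.9 kcal/mol apart; after the median is added the sum, 22.0 kcal/mol, stands 0.1 kcal/mol away, within the allowance. This step belongs to the 141 steps counted.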